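`Brc1ccc([C:1](/[CH:6]=[CH:8]\[CH3:9])=[O:5])cc1`

As drawn, the carbonyl carbon C1 carries a para-bromophenyl ring and the alkene carbon C6 besides O5, and a methyl group ends the chain: `Brc1ccc([C:1](/[CH:6]=[CH:8]\[CH3:9])=[O:5])cc1>>Brc1ccc(/[C:1](=[CH:6]/[CH:8]=[CH2:9])[OH:5])cc1`.

As drawn, from left to right, this step is a [1,5] sigmatropic shift of hydrogen from a methyl group, cis to the carbonyl group, to the oxygen of an enone or enal, giving a dienol.

C6 bears one hydrogen and is doubly bonded to C8, which bears one hydrogen and the methyl carbon C9. H9 is one of the three hydrogens on C9. O5 bears no hydrogen in the reactant and is bonded to C1 alone. The methyl group and the carbonyl group stand cis across the double bond between C6 and C8. Along the chain, H9 and O5 are separated by C9, C8, C6 and C1. Two bonds to hydrogen are drawn as changing: H9-C9 breaks and H9-O5 forms. Along the same chain, C9-C8 rises to a double bond, C8-C6 drops to a single bond, C6-C1 rises to a double bond, and C1-O5 drops to a single bond. New in the product is a hydroxyl group on C1, formed by O5 and H9, and C9 now stands as a terminal methylene carbon.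

Both barriers count from the reactant at its lowest located minimum, at B3LYP-D3(BJ)/def2-SVP in the gas phase, with geometries and harmonic frequencies of that level; in this class one molecule passes through the saddle point. At absolute zero the vibrations still hold energy, the zero-point energy; its change up to the saddle point corrects the electronic barrier. This step's barrier: 27.4 kcal/mol in electronic energy, 24.7 kcal/mol with zero-point energy; the correction is -2.7 kcal/mol. The median of the corrections over 225 counted steps of this class is -2.6 kcal/mol; between -2.8 kcal/mol and -2.5 kcal/mol lie four of five; the step told here lies inside that range. The class's lesson for a further step: electronic barrier less 2.6 kcal/mol for the barrier with zero-point energy; a margin of 0.2 kcal/mol covered at least four in five counted steps. Here: 24.8 kcal/mol with the median correction, 24.7 kcal/mol by the calculation: 0.1 kcal/mol apart, inside the margin.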